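Student: What can I read from `O=[C:8]=[CH:2]F.C1C[CH:9]=[CH:3]O1>>O=[C:8]1[C@H:2](F)[C@H:9]2CCO[C@@H:3]12`, and what should I allow for on the barrier of a next step like it?

Tutor: Start with the groups on the reacting atoms. C2 carries a fluorine and a hydrogen and is double-bonded to C8, the carbonyl carbon of `O=[C:8]=[CH:2]F`. C3 carries the ring oxygen of `[CH:9]1=[CH:3]OCC1`, a five-membered ring of four carbons and one oxygen, and C9, its double-bond partner, carries a ring methylene. As drawn, from left to right, this step is a [2+2] cycloaddition of a ketene with an alkene to a cyclobutanone. C2-C9 forms between the fluorine-bearing carbon and the methylene-bearing carbon, and C8-C3 forms between the carbonyl carbon and the oxygen-bearing carbon. C2-C8 drops to a single bond, and C3-C9 drops to a single bond. The product `O=[C:8]1[C@H:2](F)[C@H:9]2CCO[C@@H:3]12` has a new four-membered ring, fused to the five-membered ring along C3-C9. C8, the new ring's carbonyl carbon, is now bonded to C2 with its fluorine and to C3 with its oxygen, and C9 links those two.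

On geometries from B3LYP-D3(BJ)/def2-SVP throughout: electronic energies in the gas phase, with barriers from the separated molecules. This step's barrier is 16.4 kcal/mol at B3LYP/def2-SVP and 10.8 kcal/mol at B3LYP-D3(BJ)/def2-SVP: it moves by -5.6 kcal/mol. In its class 80 steps are computed alike, median move -6.1 kcal/mol; the middle eight tenths reach from -7.0 kcal/mol to -5.1 kcal/mol: this step lies inside that span. For a next step of this class computed alike, add the class's median to its barrier at B3LYP/def2-SVP and allow 1.0 kcal/mol either way for the barrier at B3LYP-D3(BJ)/def2-SVP: in the class itself that held for eight of ten or more of the steps. The bare distance between this step's two barriers is 5.6 kcal/mol; the median puts the sum at 10.3 kcal/mol, a distance of 0.5 kcal/mol: within the allowance. This step belongs to the 80 steps counted.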